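How high is the climb when this ring falls apart, and what does the top of it look like?

Let us begin with what the forecaster had. It saw the structures, the bonds that change, the level and the medium; it saw no number of the calculation. The reaction in front of it was `CC(=O)N(C)c1cc[c:7](-[c:3]2[n:6][o:9][c:2](=O)[o:5]2)o1>>CC(=O)N(C)c1cc[c:7]([N:6]=[C:3]=[O:5])o1.O=[C:2]=[O:9]`. As drawn, from left to right, this step is a loss of carbon dioxide from a dioxazolone to an isocyanate (the Lossen type).

Read the drawing slowly. The dioxazolone ring has five members. Going round it we meet C3, N6, O9, C2 and O5, and C2 also carries an exocyclic oxygen. The furan ring hangs on C3 through its carbon C7. On the product side C7 sits on N6, the chain N6, C3, O5 is the isocyanate, and C2 has left with O9 and its exocyclic oxygen as carbon dioxide. So one bond forms, C7-N6, and three break: C7-C3, N6-O9 and C2-O5.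

The forecaster reasoned that N6-O9, a nitrogen-oxygen single bond, was the weakest bond in the ring. Its stretching was expected to dominate the climb to the transition state. The forecaster thought that the carbonate-like C2-O5 would break only once the ring had opened, and that it would lengthen by little at the transition state. The shift of C7 onto N6 should lag further still. The forecaster concluded that the transition state would be early. The furan ring was expected to migrate well and to lower the climb. The forecaster argued that the strength of the nitrogen-oxygen bond would be balanced by the gain from building carbon dioxide and the isocyanate. The forecaster inferred a value for the barrier and for the distances N6-O9 and C2-O5 at the transition state.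

Now to the calculation. What follows is free energy (harmonic, 1 atm) at ωB97M-V/def2-TZVP on geometries from B3LYP-D3(BJ)/def2-SVP in the gas phase, with each barrier counted from the minimum at the reactant end of the path, wherever nothing else is named. In the calculation, the barrier in free energy (harmonic, 1 atm) above the minimum at the reactant end of the path in the gas phase, always with the saddle point and the minima on both sides as optimised at B3LYP-D3(BJ)/def2-SVP, comes to 34.5 kcal/mol at B3LYP-D3(BJ)/def2-SVP, 33.1 kcal/mol at B3LYP-D3(BJ)/6-31G(d), 30.9 kcal/mol at B3LYP-D3(BJ)/def2-TZVP, 42.9 kcal/mol at ωB97X-D/def2-SVP and 39.2 kcal/mol at ωB97M-V/def2-TZVP. The blind forecast of 29.0 kcal/mol for the barrier in free energy (harmonic, 1 atm) above the minimum at the reactant end of the path at ωB97M-V/def2-TZVP//B3LYP-D3(BJ)/def2-SVP in the gas phase lies 10.2 kcal/mol under the calculated value. Over the whole step the calculation arrives at a reaction energy that comes to -50.5 kcal/mol between the minima at the two ends of the path, in free energy (harmonic, 1 atm) at ωB97M-V/def2-TZVP//B3LYP-D3(BJ)/def2-SVP in the gas phase. The path runs in one stage.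

Take the ring bond N6-O9: the optimised structures have an N6-O9 distance of 1.41 Å at the reactant end of the path and an N6-O9 distance of 1.96 Å at the transition state. The forecast of 1.90 Å for N6-O9 is 0.06 Å shorter than the calculated value and counts as a hit. For C2-O5 the pair of values is a C2-O5 distance of 1.39 Å at the reactant end of the path and a C2-O5 distance of 1.90 Å at the transition state. The forecast of 1.55 Å for C2-O5 is 0.35 Å shorter than the calculated value. At the furan carbon, C7-C3 stands at a C7-C3 distance of 1.44 Å at the reactant end of the path and a C7-C3 distance of 1.48 Å at the transition state. The new bond C7-N6 stands at a C7-N6 distance of 2.07 Å and a C7-N6 distance of 1.36 Å at the product end of the path.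

To say how far each bond has come, we need one convention: by bond order is meant the Wiberg bond order in the IAO basis, by charge the IAO charge, at B3LYP-D3(BJ)/def2-SVP. The bond order of N6-O9 at the transition state, 0.35, and that of C2-O5, 0.34, are about the same. Beside them, the saddle point has a bond order of 1.40 for C3-O5 at the transition state and a bond order of 1.59 for O9-C2. On the oxygen of the breaking bond N6-O9, the charges run from -0.21 e on O9 at the reactant end of the path to -0.34 e on O9 at the transition state. The same reading on the other oxygen runs from -0.30 e on O5 at the reactant end of the path to -0.43 e on O5 at the transition state.

How far has each bond come? N6-O9 has covered 65% of the way to its product bond order, and C2-O5 has covered 65% of the way to its product bond order. At the furan carbon, C7-N6 has covered 20% of the way to its product bond order, and C7-C3 has covered 17% of the way to its product bond order. On average the four forming and breaking bonds stand at 42% of their change in bond order. The blind forecast that the transition state would be early does not hold: the saddle point is central.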